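`CN(C)/[C:2](C)=[N:3]/[C:1](=[O:5])[NH:8]O`

You start with the bond to be made, N8-C2, and the bond to be broken, N8-C1, in this reaction as drawn: `CN(C)/[C:2](C)=[N:3]/[C:1](=[O:5])[NH:8]O>>CN(C)[C:2](C)([N:3]=[C:1]=[O:5])[NH:8]O`. A carbon-nitrogen bond forms, a carbon-nitrogen bond breaks, a carbon-nitrogen single bond becomes a double bond and a carbon-nitrogen double bond becomes a single bond: this pattern the step shares with the other members of its class, steps that start from one molecule, all from a public data set, all recomputed alike. Of a structure only the changing bonds, and which of them have an atom in common, decide on membership; 10 non-hydrogen atoms is the largest member's size.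

What is the reactant? It is one open-chain molecule, an amidine with an acyl group on its imine nitrogen. C2 bears a methyl group and a dimethylamino group, and a double bond joins it to N3. N3 has no hydrogen, and its other bond runs to C1, a carbonyl carbon double-bonded to O5. The remaining bond of C1 goes to N8, and N8 bears one hydrogen and a hydroxy group.

What does N8 have to do? It has to leave C1 and attach to C2, the carbon on the far side of N3. The hydroxyamino group thereby shifts across N3 from one carbon to the other. C2-N3 drops to a single bond, and C1-N3 rises to a double bond. And the saddle point? There, four of the five labelled atoms form a ring: C2, N3, C1 and N8, with O5 outside it.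

What is new in the product, `CN(C)[C:2](C)([N:3]=[C:1]=[O:5])[NH:8]O`? It holds an isocyanate group, made up of N3, C1 and O5. C2 now bears four single bonds, to the methyl group, the dimethylamino nitrogen, N3 and N8.

Geometries from B3LYP-D3(BJ)/def2-SVP; on them electronic energies in the gas phase, barriers from the minimum at the reactant end of the path. -2.3 kcal/mol: by so much this step's barrier moves from B3LYP/def2-SVP, 42.2 kcal/mol, to B3LYP-D3(BJ)/def2-SVP, 39.9 kcal/mol. Its class, 116 steps computed alike, has a median of -0.7 kcal/mol for that change, with eight of ten from -2.3 kcal/mol to 0.0 kcal/mol: this step lies at the lower edge of that span. Here the allowance outweighs the class's median move, -0.7 kcal/mol; what carries over to a next step computed alike is the barrier at B3LYP/def2-SVP plus the class's median, with an allowance of 1.6 kcal/mol, as an estimate of the barrier at B3LYP-D3(BJ)/def2-SVP: eight of ten or more of the counted steps lay inside. This step's own barriers, 42.2 kcal/mol at B3LYP/def2-SVP and 39.9 kcal/mol at B3LYP-D3(BJ)/def2-SVP, differ by 2.3 kcal/mol; the sum with the median, 41.5 kcal/mol, is 1.6 kcal/mol off, within the allowance. This step is one of the 116 steps counted.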